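`C=C/[CH:7]=[N+:1](/C)[O-:5].C1C[C:2](=[O:4])C1`

C7-O4 and O5-C2 are the bonds to make, on the labelled atoms of `C=C/[CH:7]=[N+:1](/C)[O-:5].C1C[C:2](=[O:4])C1>>C=C[C@H:7]1[N:1](C)[O:5][C:2]2(CCC2)[O:4]1`. The step drawn here, read from left to right, is a 1,3-dipolar cycloaddition of a nitrone to a carbonyl group. The double bonds C7-N1 and O4-C2 are the ones to give up, and no bond between two atoms is drawn as lost outright. The left side holds two molecules. In the nitrone, C7 is the carbon of the C7-N1 double bond and carries a vinyl group. N1 carries a methyl group and a formal positive charge, and O5, singly bonded to N1, carries the formal negative charge. The partner is cyclobutanone, a four-membered carbon ring with C2 as its carbonyl carbon and O4 as its carbonyl oxygen. Each new bond links the two molecules: the nitrone oxygen O5 goes to the ketone carbon C2, and the nitrone carbon C7 goes to the ketone oxygen O4. C7-N1 drops to a single bond, and O4-C2 drops to a single bond. The right side is one molecule with no formal charges, built on a five-membered ring of C7, N1, O5, C2 and O4. C2 now has four single bonds and is a spiro centre, shared by that ring and the four-membered carbon ring. C7 is now a stereocentre, drawn as one configuration. A single level serves throughout, B3LYP-D3(BJ)/def2-SVP in the gas phase, for geometries and harmonic frequencies too; the two reaction energies told here are taken between the separate, relaxed molecules of the two sides, as the product side's energy less the reactant side's; in this class two molecules become one. A correction of +3.7 kcal/mol leads from this step's reaction energy of -9.4 kcal/mol in electronic energy to -5.7 kcal/mol with zero-point energy. Zero-point energy is what vibrations hold even at absolute zero; one molecule made from two has more vibrations than the two had together. Over all 22,029 computed steps in which two molecules become one, whatever their class, none larger than 28 non-hydrogen atoms, the corrections centre on a median of +4.5 kcal/mol, with four in five between +3.4 kcal/mol and +5.6 kcal/mol; a step of an unknown class can go by this: add 4.5 kcal/mol to its electronic reaction energy, give or take 1.1 kcal/mol. That margin comes from the classes counted, most of them cycloadditions, and holds less often outside them. Narrowed to this class (36 counted steps) the median correction is +3.9 kcal/mol and four in five fall between +3.4 kcal/mol and +4.5 kcal/mol; this step lies inside that range. Knowing the class sharpens the estimate: add 3.9 kcal/mol to the electronic reaction energy of a further step to reach the one with zero-point energy, margin 0.6 kcal/mol (how far that range reaches from its median); a margin here is on the correction alone, not on the reaction energy's own accuracy. On this step the coarser rule gives -4.9 kcal/mol against -5.7 kcal/mol computed: 0.8 kcal/mol apart, inside the coarser rule's margin of 1.1 kcal/mol. The class's rule, worked likewise: -9.4 kcal/mol plus 3.9 kcal/mol gives -5.5 kcal/mol, 0.2 kcal/mol from the computed -5.7 kcal/mol, inside the class's margin of 0.6 kcal/mol; here the class's rule comes nearer.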